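The bonds to be made and broken stand in `C[CH2:3][OH:1].CC(C)(Br)[CH:4]=[O:5]>>C[CH:3]=[O:1].CC(C)(Br)[CH2:4][OH:5]`. H3-C4 forms, and H1-O5 forms. H3-C3 breaks, and O1-H1 breaks. The step drawn here, read from left to right, is an uncatalysed transfer of two hydrogens from an alcohol to a carbonyl group. The alcohol is ethanol, `C[CH2:3][OH:1]`: C3 carries a methyl group, O1, H3 and a further hydrogen, and O1 carries H1. The carbonyl partner is the aldehyde `CC(C)(Br)[CH:4]=[O:5]`, in which C4 is double-bonded to O5 and joined to a carbon bearing bromine and two methyl groups. H3 passes from C3 to C4, and H1 passes from O1 to O5. C3-O1 rises to a double bond, and the product at this end is acetaldehyde, `C[CH:3]=[O:1]`. C4-O5 drops to a single bond, and the second product is the alcohol `CC(C)(Br)[CH2:4][OH:5]`, in which O5 carries the former H1 and C4 carries the former H3 and the aldehyde hydrogen. The level is B3LYP-D3(BJ)/def2-SVP throughout, and the kind of energy is electronic; a solvent model enters by single points alone, on the geometries optimised in the gas phase; a barrier is counted from the separated molecules. For this step the calculation gives a barrier of 17.2 kcal/mol in the gas phase and of 19.8 kcal/mol in a conductor-like polarizable continuum model of acetonitrile: the change of medium shifts the barrier by +2.6 kcal/mol. With 249 steps of this class counted, the median of the shifts is +2.4 kcal/mol, and +1.7 kcal/mol to +3.0 kcal/mol is the span of eight in ten; this step is one of the counted; it lies within that span. Should a further step of the class come up, its barrier in the gas phase plus 2.4 kcal/mol stands for the one in the conductor-like model of acetonitrile; the margin on that is 0.7 kcal/mol, the farthest that the span runs from its median; such a margin leaves the continuum model's own error aside. Carried out on this step, the rule gives 17.2 kcal/mol plus 2.4 kcal/mol, that is 19.6 kcal/mol, beside 19.8 kcal/mol computed in the conductor-like model of acetonitrile, and that leaves 0.2 kcal/mol, inside the margin; the barrier in the gas phase, left as it is, lies 2.6 kcal/mol from the value computed in the conductor-like model of acetonitrile. This step's gas-phase barrier is better taken from ωB97M-V/def2-TZVP, which on the same geometries gives 25.3 kcal/mol.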